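What could the forecaster see, and what was hidden from it? It saw the reactant `C/[C:3](=[C:7](\N)[CH:1]=O)[CH2:5]N`, the two products `N[CH2:5][CH:1]=O` and `C[C:3]#[C:7]N`, and the list of bonds that change. It saw no energy, no length and no bond order.

The drawn structures already say a good deal. C5-C1 forms. C5-C3 breaks, and C7-C1 breaks. The double bond C7-C3 of the reactant is drawn as a triple bond in the product. The four reacting atoms C1, C5, C3 and C7 make up a ring of four at the saddle point.

How did the forecaster get from there to its guesses? The forecaster pictured C5 held between the carbon it leaves and the carbon it joins, and it reasoned that overlap in a four-membered arrangement would be poor. The forecaster argued that the reactant would give up the stabilisation of its conjugated system before the new bond could repay it. On these two grounds it expected a very high barrier. The forecaster judged the alkyne product to be high in energy, and it concluded that the step should be strongly uphill. From that the forecaster inferred that the transition state should lie close to the products. C7-C1 was expected to be largely broken there, and C5-C1 was expected to be fairly advanced, with both expected to stand clearly beyond a normal single bond.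

What has to be known first is the geometry. The calculation gives lengths of 1.88 Å for C5-C1 and 2.32 Å for C5-C3 and 1.54 Å for C7-C1 at the transition state. On the two bonds that break: C5-C3 at the transition state, 2.32 Å, is longer than C7-C1, 1.54 Å.

Lengths alone do not say how far a bond has changed, and a scale is needed for that: charges are IAO charges and bond orders are Wiberg bond orders in the IAO basis, at B3LYP-D3(BJ)/def2-SVP on the data set's geometries. On that scale the calculation gives a C5-C1 bond order of 0.58 at the transition state, a C5-C3 bond order of 0.25 and a C7-C1 bond order of 0.82. For the fourth bond of the ring it gives a C7-C3 bond order of 1.81. How far has each bond come? For the new bond, C5-C1 has made 59% of its change in bond order. For the two breaking bonds, C5-C3 has made 75% of its change in bond order, and C7-C1 has made 24% of its change in bond order. Set side by side, C5-C1 is further along than C7-C1 at the transition state, and at the transition state, C5-C3 is further along than C7-C1. As a single figure, on average the three forming and breaking bonds stand at 52% of their change in bond order at the transition state. The calculation also gives a synchronicity of 0.72 at the transition state.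

Where does the charge sit in the ring? The calculation puts a charge of -0.21 e on C5 at the transition state and a charge of 0.20 e on C1.

Now the energies, and before them the convention: unless something else is named, an energy here is an electronic energy at B3LYP-D3/TZVP in the gas phase, and a barrier is counted from the reactant as the data set optimised it on its own. The energies are the RGD1 data set's own, at B3LYP-D3/TZVP; the set assigned the saddle point to this reaction with a trained classifier and reports no path followed from it at a DFT level; bond orders and charges are ours, at B3LYP-D3(BJ)/def2-SVP on the data set's geometries. How high is the climb? The calculation gives a 97.7 kcal/mol barrier in electronic energy at B3LYP-D3/TZVP in the gas phase (above the reactant as the data set optimised it on its own). What do the two sides differ by? It gives a reaction energy of 42.7 kcal/mol in electronic energy at B3LYP-D3/TZVP in the gas phase (between the molecules of the two sides, each as the data set optimised it on its own). For the way back it gives a reverse barrier of 55.0 kcal/mol in electronic energy at B3LYP-D3/TZVP in the gas phase (above the separate products, each as the data set optimised it on its own).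

That leaves the guesses, one at a time. On the barrier: the blind forecast of 68.0 kcal/mol for the barrier in electronic energy at B3LYP-D3/TZVP in the gas phase (above the reactant as the data set optimised it on its own) came out 29.7 kcal/mol too low. On the forming bond: the blind forecast of 2.05 Å for C5-C1 at the transition state came out 0.17 Å too long. On the bond between the formyl carbon and C7: the forecast of 1.95 Å for C7-C1 came out 0.41 Å too long. On the look of the saddle point: the blind forecast that the transition state would be late does not hold: the transition state is central.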